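`c1ccc([C:9]#[N+:1][N-:2][C:6](c2cccnc2)=[CH2:7])cc1>>c1ccc([C:9]2=[N:1][N:2]=[C:6](c3cccnc3)[CH2:7]2)cc1`

`CCC[C:6](=[CH2:7])[N-:2][N+:1]#[C:9]c1ccccc1>>CCC[C:6]1=[N:2][N:1]=[C:9](c2ccccc2)[CH2:7]1`

The pair shown is made of two reactions of a single class: each time, from left to right as drawn, a 1,5-electrocyclisation of an N-vinyl nitrile imine.

The single change between the 3-pyridyl member and the propyl member is the group on C6: the 3-pyridyl member has a 3-pyridyl ring there, bound through a ring carbon, and the propyl member has a propyl chain, bound through its methylene end. On the left-hand side of each reaction stands an open chain. Reading along it, a phenyl ring carries C9, C9 is triple-bonded to N1, N1 is singly bonded to N2, N2 is singly bonded to C6, and C6 is double-bonded to the terminal methylene carbon C7. N1 carries a positive formal charge and N2 a negative one. On the right-hand side of each reaction stands a neutral five-membered ring with three carbons and two nitrogens. The changes between the two sides are the same in both members. C9-C7 forms, a new bond that closes the ring. N2-C6 rises to a double bond. C6-C7 drops to a single bond. C9-N1 is triple on the left and double on the right. Both formal charges are gone, and no link between two atoms is lost. C6 is itself one of the atoms whose bonds change. The varied group sits directly on that atom on both sides, between N2 and C7 in the chain and in the ring, and outside the ring.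

One definition serves both members: right-hand side less left-hand side, taken between the reactant and the product, each at its lowest located minimum; lower means more negative or less positive, and a lower member is named only where the two differ by more than 1.0 kcal/mol; structures are not part of the comparison: reactants and products are the gas-phase ones in both media; the level B3LYP-D3(BJ)/def2-SVP and electronic energy are common to the four reaction energies.

In the gas phase, -41.9 kcal/mol is computed as the reaction energy of the 3-pyridyl member, -40.0 kcal/mol as that of the propyl member; the two differ by 1.9 kcal/mol, with the 3-pyridyl member the lower.

The 3-pyridyl member has a reaction energy of -45.1 kcal/mol in a conductor-like polarizable continuum model of acetonitrile, the propyl member one of -44.0 kcal/mol: a difference of 1.1 kcal/mol, and the 3-pyridyl member lies lower.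

The difference, the propyl member's reaction energy less the 3-pyridyl member's, is itself a reaction energy: that of a formal exchange, the propyl member's reaction run forwards and the 3-pyridyl member's run backwards.

The 3-pyridyl member's reaction energy shifts by -3.2 kcal/mol between the gas phase and the conductor-like model of acetonitrile; the propyl member's shifts by -4.0 kcal/mol; that takes the difference from +1.9 kcal/mol to +1.1 kcal/mol: a change of 0.8 kcal/mol.

Within the class (86 counted pairs from 59 reactions), a pair's difference changes by a median of 0.5 kcal/mol, against 3.5 kcal/mol for a reaction energy alone, both as sizes; in eight pairs out of ten the change is 1.0 kcal/mol or less; for the 54 pairs that can be ranked in the gas phase, the ranking in the conductor-like model of acetonitrile is the same in 44, reversed in none and too close to call in 10; this pair is one of the pairs counted for the class.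

In the case of one more pair from this class, no correction is applied: the difference in the gas phase is taken over in the conductor-like model of acetonitrile, and eight times out of ten that misses by 1.0 kcal/mol or less; the ranking is kept in 44 of 54 ranked pairs; one reaction energy alone shifts by 3.5 kcal/mol in the median, at least double the 0.5 kcal/mol of a difference; whether the continuum model is right in itself, these counts do not say.

Held against that rule, this pair's difference changes by 0.8 kcal/mol, within the rule's 1.0 kcal/mol; the 3-pyridyl member stays the lower member, in the gas phase and in the conductor-like model of acetonitrile.

How often such an estimate holds was counted on some computed cases of the class; for further cases it may hold less often.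

On the same geometries the more reliable ωB97M-V/def2-TZVP gives gas-phase reaction energies of -52.4 kcal/mol for the 3-pyridyl member and -51.0 kcal/mol for the propyl member.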